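`FC(F)(F)[C:6]1=[C:8](C(F)(F)F)[C@@:3]2(c3cccc(Cl)c3)O[C@@H:9]1[CH:5]=[CH:7]2>>FC(F)(F)[c:6]1[c:8](C(F)(F)F)[c:3](-c2cccc(Cl)c2)o[cH:9]1.[CH:7]#[CH:5]`

`FC(F)[C@@:3]12O[C@@H:9]([CH:5]=[CH:7]1)[C:6](C(F)(F)F)=[C:8]2C(F)(F)F>>FC(F)[c:3]1o[cH:9][c:6](C(F)(F)F)[c:8]1C(F)(F)F.[CH:7]#[CH:5]`

Read from left to right, both reactions drawn here are of one class: each is a retro-Diels-Alder loss of an alkyne from a 7-oxanorbornadiene to a furan.

The core stays the same in both reactions: a bicycle with an oxygen bridge spanning the two bridgehead carbons, C3 and C9. Two carbon links also run between those bridgeheads. In one, C7 is attached to C3, C5 is attached to C9, and a double bond joins C5 and C7; both of these carbons carry plain hydrogens. In the other, C8 is attached to C3, C6 is attached to C9, and a double bond joins C6 and C8; each of these carbons carries a trifluoromethyl group. C9 carries a hydrogen.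

In the 3-chlorophenyl member and the difluoromethyl member alike, C3-C7 and C9-C5 break, and no new bond joins atoms that were apart. The plain link leaves as acetylene, with C5 and C7 joined by a triple bond. The oxygen stays on C3 and C9 and ends up in the furan, where C3-C8 and C6-C9 gain double-bond character and C8-C6 drops to a single bond.

The one group that changes stands on C3, directly on an atom that loses a bond. In the 3-chlorophenyl member, C3 holds a benzene ring with chlorine meta to the point of attachment. In the difluoromethyl member, C3 holds a carbon bearing two fluorines and one hydrogen.

Each reaction gives acetylene and a furan, and the furan keeps the changed group on C3.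

All barriers here are electronic energies in the gas phase; at 1.0 kcal/mol or less a gap counts as too close to call; each structure is the one optimised at B3LYP-D3(BJ)/def2-SVP, whatever the level of its energy; the zero of both barriers is the reactant at its lowest located minimum.

The barriers at B3LYP-D3(BJ)/def2-SVP are 34.0 kcal/mol for the 3-chlorophenyl member and 37.0 kcal/mol for the difluoromethyl member; between the two lies a gap of 3.0 kcal/mol, the 3-chlorophenyl member being the lower.

At B3LYP-D3(BJ)/def2-TZVP, the 3-chlorophenyl member has a barrier of 32.9 kcal/mol and the difluoromethyl member one of 35.8 kcal/mol; between the two lies a gap of 2.9 kcal/mol, the 3-chlorophenyl member being the lower.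

The change from B3LYP-D3(BJ)/def2-SVP to B3LYP-D3(BJ)/def2-TZVP moves the 3-chlorophenyl member's barrier by -1.1 kcal/mol and the difluoromethyl member's by -1.2 kcal/mol; the gap, the difluoromethyl member's barrier less the 3-chlorophenyl member's, goes from +3.0 kcal/mol to +2.9 kcal/mol: a move of 0.1 kcal/mol.

For the 202 pairs counted in this class, which 157 reactions make up, the sizes of the moves have these medians: 1.6 kcal/mol for a barrier, 0.2 kcal/mol for a gap; for eight of ten gaps the move is 0.4 kcal/mol or less; among the 95 pairs with a called gap at B3LYP-D3(BJ)/def2-SVP the order is the same at B3LYP-D3(BJ)/def2-TZVP for 87, the other way round for none and too close to call for 8; this pair is one of those counted.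

When a further pair of the class is taken up, what the gap is at B3LYP-D3(BJ)/def2-SVP serves as the estimate at B3LYP-D3(BJ)/def2-TZVP, and eight of ten stay within 0.4 kcal/mol of that; against a gap's 0.2 kcal/mol, a barrier's own median move is 1.6 kcal/mol: twice as much or more; these numbers leave aside how near either level comes to the truth.

Here the gap moves by 0.1 kcal/mol, which is within the allowance of 0.4 kcal/mol; the order of the two holds, with the 3-chlorophenyl member the lower at B3LYP-D3(BJ)/def2-SVP as at B3LYP-D3(BJ)/def2-TZVP.

How often such an estimate holds was counted on some computed cases of the class; for further cases it may hold less often.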